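`C[C:3]([N:4]([CH2:1]c1ccccc1OCCF)[c:2]1cccnc1Oc1ccccc1)=[O:5]`
`CC[CH2:8][N:6]([C:10]([c:7]1ccc(Cl)cc1)=[O:9])[c:11]1nnc(-c2cccc(F)c2)s1`

A methyl group and O5 sit on C3 in `C[C:3]([N:4]([CH2:1]c1ccccc1OCCF)[c:2]1cccnc1Oc1ccccc1)=[O:5]`, case A, and N4 carries the benzylic C1 and the pyridine carbon C2, with a phenoxy group on the ring atom beside C2. The benzene ring on C1 holds a fluoroethoxy chain at its ortho position. A para-chlorophenyl ring, joined through C7, and O9 sit on C10 in `CC[CH2:8][N:6]([C:10]([c:7]1ccc(Cl)cc1)=[O:9])[c:11]1nnc(-c2cccc(F)c2)s1`, case B, and N6 carries C8 of a propyl chain and C11 of a thiadiazole ring that bears a fluorophenyl group. Both drawings put a carbonyl carbon on a nitrogen that also holds a methylene carbon and an aromatic ring carbon. In each the step is a rotation about the carbon-nitrogen bond in an N-aryl amide. At the carbonyl carbon, case A has a methyl group where case B has an aryl ring, and the aromatic ring on nitrogen is a pyridine in case A and a thiadiazole in case B. Both energies and geometries come from a neural network potential, OrbMol v2. We take the acetamide first and ask which neighbour of N4 faces the carbonyl oxygen at each end. In the form it leaves C1 of case A stands on the side of O5, and in the form it reaches C2 does. How far does the axis stretch on the way? C3-N4 of case A moves from 1.37 Å through 1.44 Å at the saddle to 1.38 Å. What else travels with it? A turn about N4-C1 of case A comes with the motion, and the group joined through N4-C2 of case A turns as well. How high is the climb? The scale is gas-phase electronic energy, from the starting form. The path crests at a saddle point 17.6 kcal/mol above the start for case A. A single starting conformer stands behind each barrier. The step of case A ends 1.5 kcal/mol above its start. Now we turn to the benzamide and again place the neighbours of nitrogen against the carbonyl oxygen. In the form it leaves C11 of case B stands on the side of O9, and in the form it reaches C8 does. We write the angles from that oxygen to each neighbour of N6 on the board. The dihedral angle O9-C10-N6-C8 of case B goes from about -165° in the form it leaves to 79° at the saddle and to about 10° in the form it reaches, and the dihedral angle O9-C10-N6-C11 of case B moves from about 5° through -72° at the transition state to about -160°. At the transition state C11 and C8 of case B straddle the carbonyl plane and lean toward O9. C10-N6 of case B is 1.38 Å in the form it leaves, 1.45 Å at the saddle point and 1.39 Å in the form it reaches. The total of the bond angles around N6 of case B is 359° in the form it leaves, about 355° at the transition state and 360° in the form it reaches. C10-O9 of case B reads 1.20 Å at the saddle, against 1.22 Å in the form it leaves and 1.21 Å in the form it reaches, and C10-C7 of case B reads 1.48 Å in the transition structure, against 1.50 Å in the form it leaves and 1.50 Å in the form it reaches. C10-C7 of case B turns as well on the way, and the group joined through N6-C11 of case B turns as well. The energy profile starts with a climb of 11.8 kcal/mol to the saddle point for case B. The end of case B lies 1.8 kcal/mol above the start. Past the top stands a return barrier of case B of 10.0 kcal/mol. The potential aims to copy ωB97M-V/def2-TZVPD. We now set the barriers side by side. From case B to case A the barrier goes up by 5.8 kcal/mol. The board still carries the methyl group against the aryl ring, and the pyridine against the thiadiazole. These are different molecules, so a gap in barrier need not come from the axis alone. One last note goes beside the drawings. One saddle point was computed in each molecule, and others may exist.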